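Put yourself beside the forecaster for a moment, with nothing but the drawn structures in view. The forecaster thought at once of a ring closure in a single act, in which a two-atom nitroso unit should add across the four carbons of a bromodiene. Keep that in mind while we name the players: partner A is `[CH2:3]=[CH:4]/[CH:9]=[CH:8]/Br`, which bears C3, C4, C8 and C9, and partner B is `C[N:6]=[O:7]`, which bears N6 and O7. As drawn, the reaction is `Br/[CH:8]=[CH:9]/[CH:4]=[CH2:3].C[N:6]=[O:7]>>C[N:6]1[C@H:8](Br)[CH:9]=[CH:4][CH2:3][O:7]1`, and the product `CN1OCC=C[C@H]1Br` holds a ring of six atoms with nitrogen and oxygen side by side.

What did the forecaster make of the barrier? It reasoned that the nitroso unit would be an eager taker of electrons, and that the diene should be willing enough to supply them. The forecaster argued that bromine on C8 would pull electron density away and would also get in the way of the incoming nitrogen. It thought that the endo approach would add some repulsion on top. From these costs the forecaster expected a climb somewhat above that of a diene bearing no bromine.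

And the two new bonds? The forecaster reasoned that the empty orbital of the nitroso unit should be weighted toward nitrogen, so that nitrogen would normally bond ahead of oxygen. It argued that the bromine on C8 would hold that advance back, while the methylene end C3 would be open to oxygen. The forecaster concluded that the two influences would roughly cancel, and that the carbon-nitrogen distance should be only slightly the shorter of the pair. The forecaster expected heat to be released and the climb to be low, so it expected a saddle point with long forming bonds that would look like the separate reactants.

Now to the calculation, beginning with geometry. You will find the reacting atoms in a ring of six atoms at the saddle point, in the endo arrangement, with a single imaginary frequency of 394i cm-1. How close has nitrogen come to the carbon that bears bromine? The optimised structure has C8-N6 measuring 1.92 Å at the transition state. On this contact, the forecast of 2.15 Å for C8-N6 is 0.23 Å longer than the calculated value. Turn to the oxygen end, where you meet C3-O7 measuring 2.57 Å. The forecast of 2.25 Å for C3-O7 is 0.32 Å shorter than the calculated value. For scale, the finished ring shows C8-N6 measuring 1.46 Å at the product end of the path and C3-O7 measuring 1.43 Å.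

Which of the two bonds carries the motion across the saddle point? In the imaginary mode, C8-N6 makes up 97% of the stretching of the two forming bonds in the imaginary mode. As for the course of events, the path runs in two stages through a single transition state, with no minimum between them, and along the path C8-N6 changes before C3-O7.

How high is the climb? A word on conventions comes before any energy: energies are given in electronic energy at ωB97M-V/def2-TZVP//B3LYP-D3(BJ)/def2-SVP in the gas phase, unless something else is named, and a barrier is counted from the separated molecules. The choice of functional matters for the value you quote: with the saddle point and the minima on both sides kept as optimised at B3LYP-D3(BJ)/def2-SVP, the barrier in electronic energy above the separated molecules in the gas phase comes to 4.6 kcal/mol at B3LYP-D3(BJ)/def2-SVP, 8.6 kcal/mol at B3LYP-D3(BJ)/def2-TZVP, 7.3 kcal/mol at PBE0-D3(BJ)/def2-TZVP, 9.9 kcal/mol at ωB97X-D/def2-SVP and 13.7 kcal/mol at ωB97M-V/def2-TZVP. Regarding that final figure, the blind forecast of 14.0 kcal/mol for the barrier in electronic energy above the separated molecules at ωB97M-V/def2-TZVP//B3LYP-D3(BJ)/def2-SVP in the gas phase lies 0.3 kcal/mol over the calculated value and counts as a hit. On the far side of the saddle point the calculation arrives at a reaction energy in electronic energy between the separate, relaxed molecules of the two sides at ωB97M-V/def2-TZVP//B3LYP-D3(BJ)/def2-SVP in the gas phase that comes to -40.1 kcal/mol.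

One question remains: how far along are the bonds when the top is reached? You need a definition here: bond orders are Wiberg bond orders in the IAO basis and charges are IAO charges, at B3LYP-D3(BJ)/def2-SVP. Bond by bond, C8-N6 has made 44% of its change in bond order at the transition state, whereas C3-O7 has made 16% of its change in bond order. Pooling the pair, the two forming bonds have made 30% of their change in bond order on average. As to the place of the saddle point on the path, the blind forecast that the transition state would be early holds: the transition state is early.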